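`C/[CH:6]=[CH:3]/Cl.Fc1c(F)c(F)c([C:4](=[O:8])[O:2][OH:1])c(F)c1F`

What does putting a pentafluorophenyl group in place of the 4-chlorophenyl group on C4 of the peroxy acid do to the barrier and the transition state of oxygen transfer to `C/C=C/Cl`?

The reaction, drawn for the pentafluorophenyl member, is `C/[CH:6]=[CH:3]/Cl.Fc1c(F)c(F)c([C:4](=[O:8])[O:2][OH:1])c(F)c1F>>C[C@H:6]1[C@H:3](Cl)[O:1]1.Fc1c(F)c(F)c([C:4]([OH:8])=[O:2])c(F)c1F`. The 4-chlorophenyl member starts from `[O:8]=[C:4]([O:2][OH:1])c1ccc(Cl)cc1` in place of `[O:8]=[C:4]([O:2][OH:1])c1c(F)c(F)c(F)c(F)c1F`, and the two differ in the group on C4 and in nothing else. O1 passes to the two alkene carbons: C6-O1 and C3-O1 form, O1-O2 and O1-H1 break, and H1-O8 forms. As drawn, C4 neither gains nor loses a neighbour. The varied group therefore sits on an atom that keeps its bonds, next to O2 and O8. These two oxygens are the ends of O1-O2, which breaks, and of H1-O8, which forms. Between them, C4-O8 drops to a single bond and O2-C4 rises to a double bond, while in the alkene C3-C6 drops to a single bond.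

Three questions are open. Does the barrier move, and which way? Do the bonds at O2 and O8 stand differently at the transition state? Does the end of the step shift?

Now the barrier. Here the level is ωB97M-V/def2-TZVP//B3LYP-D3(BJ)/def2-SVP in the gas phase, energies are told in electronic energy and a barrier is measured from the separated molecules, save where something else is named. In the calculation, from the 4-chlorophenyl member to the pentafluorophenyl member the barrier in electronic energy above the separated molecules at ωB97M-V/def2-TZVP//B3LYP-D3(BJ)/def2-SVP in the gas phase goes down by 2.4 kcal/mol, from 24.5 kcal/mol to 22.1 kcal/mol.

Now the transition states. Bond orders are Wiberg bond orders in the IAO basis, at B3LYP-D3(BJ)/def2-SVP. Take O1-O2, which ends on O2. At the transition state of the 4-chlorophenyl member, O1-O2 is further along than C3-O1, and at the transition state of the 4-chlorophenyl member, O1-H1 is less advanced than O1-O2. O1-O2 is further along than C3-O1 at the transition state of the pentafluorophenyl member, and O1-O2 is further along than O1-H1 at the transition state of the pentafluorophenyl member.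

Then H1-O8, which ends on O8, the other oxygen on C4. At the transition state of the 4-chlorophenyl member, O1-O2 is further along than H1-O8, and O1-O2 is further along than H1-O8 at the transition state of the pentafluorophenyl member. Set against C6-O1, C6-O1 is further along than H1-O8 at the transition state of the 4-chlorophenyl member, and at the transition state of the pentafluorophenyl member, H1-O8 is less advanced than C6-O1.

Next come the new carbon-oxygen bonds, each set against O1-H1. At the transition state of the 4-chlorophenyl member, C6-O1 is further along than O1-H1, and C3-O1 is further along than O1-H1 at the transition state of the 4-chlorophenyl member. C6-O1 is further along than O1-H1 at the transition state of the pentafluorophenyl member, and C3-O1 is further along than O1-H1 at the transition state of the pentafluorophenyl member.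

How do the two members compare, bond by bond? The two members are about the same in the mean share of their change in bond order that the several forming and breaking bonds have made, the share of its change in bond order that C6-O1 has made, the share of its change in bond order that C3-O1 has made, the share of its change in bond order that H1-O8 has made, the share of its change in bond order that O1-H1 has made, the share of its change in bond order that O1-O2 has made and the synchronicity, all at the transition state. Where on the path does the saddle point lie? The transition state is early in both members.

And where does the step end? The reaction energy in electronic energy between the separate, relaxed molecules of the two sides at ωB97M-V/def2-TZVP//B3LYP-D3(BJ)/def2-SVP in the gas phase for the 4-chlorophenyl member, -52.6 kcal/mol, and that for the pentafluorophenyl member, -53.1 kcal/mol, are about the same.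

In the calculation at the geometry's own level, the barrier in electronic energy above the separated molecules at B3LYP-D3(BJ)/def2-SVP in the gas phase for the pentafluorophenyl member, 10.7 kcal/mol, is lower than that for the 4-chlorophenyl member, 12.9 kcal/mol.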